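`C/[N+:8]([CH2-:7])=[CH:4]\[C:1](C)=O.CC[C:6]#[C:2]C`

We have two bonds to make, C4-C6 and C7-C2, and here is the step that makes them on the board: `C/[N+:8]([CH2-:7])=[CH:4]\[C:1](C)=O.CC[C:6]#[C:2]C>>CC[C:6]1=[C:2](C)[CH2:7][N:8](C)[C@@H:4]1[C:1](C)=O`. The drawing marks no bond as breaking outright. C6-C2 is a triple bond on the left and a double bond on the right, and C4-N8 goes from a double bond to a single bond.

Let us walk along the left-hand partner. C7 is a methylene end with a formal negative charge, bonded to N8. N8 carries the formal positive charge and a methyl group, and it is double-bonded to C4. C4 holds one hydrogen and the acetyl group, whose carbonyl carbon is C1. The other partner is an alkyne with two different ends: C6 bears the ethyl group, C2 the methyl group.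

On the right-hand side C7 is joined to C2 and C4 to C6, so a ring closes. The product as drawn has a five-membered ring with one nitrogen in it, and the acetyl group sits on a ring carbon with C1 outside the ring. The ethyl group on C6 and the methyl group on C2 stay on neighbouring ring carbons. N8 keeps its methyl group, and C4 is a stereocentre as drawn.

The step drawn here, read from left to right, is a 1,3-dipolar cycloaddition of an azomethine ylide to an alkyne.

Let us fix what our numbers mean. Here the level is B3LYP-D3(BJ)/def2-SVP in the gas phase, energies are told in electronic energy and a barrier is measured from the complex of the two partners, save where something else is named. Charges are IAO charges and bond orders are Wiberg bond orders in the IAO basis.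

Now we look at the two pairs of atoms that the new bonds join, C4 with C6 and C7 with C2: once 24% of the stretch of the path in which the bonds change lies behind, the electronic energy at B3LYP-D3(BJ)/def2-SVP in the gas phase has come to 10.6 kcal/mol above the complex of the two partners; C4-C6 measures 2.61 Å (bond order 0.14), C7-C2 measures 2.39 Å (0.19).

Where does the transition state lie? The transition state is reached at 33% of the stretch of the path in which the bonds change. How far have the bond changes come there? Judged by how far the bond changes have come at the transition state, 25% on average (under 40% early, over 60% late), the transition state is early; the per cent of the stretch says where it lies on the way, which is another measure. And how high does it stand? The calculation gives an 11.4 kcal/mol barrier above the complex of the two partners, in electronic energy at B3LYP-D3(BJ)/def2-SVP in the gas phase. Beside that number we set a 12.9 kcal/mol barrier above the complex of the two partners, in electronic energy at ωB97M-V/def2-TZVP//B3LYP-D3(BJ)/def2-SVP in the gas phase.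

The calculation has the transition state in the s-cis shape: the oxygen of the carbonyl group on C4 stands on the same side of its bond to C4 as the double bond from C4 to N8.

Let us go on along the path and read C4-C6 and C7-C2 once more: once 75% of the stretch of the path in which the bonds change lies behind, the electronic energy at B3LYP-D3(BJ)/def2-SVP in the gas phase has come to 16.1 kcal/mol below the complex of the two partners; C4-C6 measures 2.05 Å (bond order 0.68), C7-C2 measures 1.62 Å (0.91). The path goes on beyond the point at 75% of that stretch: the energy there is still 35.6 kcal/mol above the minimum at the product end of the path. The step comes out with a -51.7 kcal/mol reaction energy between the minima at the two ends of the path, in electronic energy at B3LYP-D3(BJ)/def2-SVP in the gas phase.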